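`N[C:7]1=[N:2]C[C:4](=O)[CH2:9]N1`

An amino group and a ring nitrogen sit on C7, which is double-bonded to N2, and a ketone oxygen sits on C4, next to the methylene carbon C9: `N[C:7]1=[N:2]C[C:4](=O)[CH2:9]N1>>N[C@:7]1([N:2]2C[C:4]2=O)N[CH2:9]1`. This step is classed by the bonds that change in it: a carbon-carbon bond forms, a carbon-nitrogen bond forms, a carbon-carbon bond breaks and a carbon-nitrogen double bond becomes a single bond; the other members are steps that start from one molecule, taken from a public data set and computed anew, that share this pattern. The sorting looks at the changing bonds and at which of them share an atom, at nothing beyond in the molecule; the members hold up to 10 non-hydrogen atoms. The reactant is a single six-membered ring. Starting at C7, it runs through N2, an unlabelled methylene, C4, C9 and a ring nitrogen that carries a hydrogen, then back to C7. N2 bears no hydrogen, and its only neighbours are C7 and that unlabelled methylene. C9 is bonded to C4 and to the ring nitrogen. In this step C9-C4 breaks, C9-C7 forms, C4-N2 forms and C7-N2 drops to a single bond. At the saddle point the reacting atoms C9, C7, N2 and C4 form a ring of four atoms. The product has two new three-membered rings in place of the six-membered ring. One holds C7, C9 and the ring nitrogen; the other holds N2, C4 and the unlabelled methylene, with C4 now an amide carbonyl carbon on N2. C7 now bears four single bonds and is a stereocentre. Both barriers are electronic energies in the gas phase, counted from the minimum at the reactant end of the path, on geometries from B3LYP-D3(BJ)/def2-SVP. The barrier of this step: 95.5 kcal/mol at M06-2X/def2-TZVP; 97.6 kcal/mol at ωB97M-V/def2-TZVP; the move, +2.1 kcal/mol. Of its class 101 steps are computed alike: for them that move has a median of +0.7 kcal/mol, and eight of ten lie between -1.2 kcal/mol and +2.2 kcal/mol: this step lies inside that span. A median move of +0.7 kcal/mol is less than the scatter around it: the allowance counts for more than the median; what carries over to a next step computed alike is the barrier at M06-2X/def2-TZVP plus the class's median, with an allowance of 1.9 kcal/mol, as an estimate of the barrier at ωB97M-V/def2-TZVP: of the steps counted, eight of ten or more bear that out. This step's own barriers, 95.5 kcal/mol at M06-2X/def2-TZVP and 97.6 kcal/mol at ωB97M-V/def2-TZVP, differ by 2.1 kcal/mol; once the median is added the distance is 1.4 kcal/mol (the sum: 96.2 kcal/mol): within the allowance. This step belongs to the 101 steps counted.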